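`[CH2:9]=[N+:4]=[N-:1].C/[CH:5]=[CH:7]/C>>C[C@H:5]1[CH2:9][N:4]=[N:1][C@@H:7]1C`

`[CH2:9]=[N+:4]=[N-:1].C[Si](C)(C)/[CH:7]=[CH:5]/C>>C[Si](C)(C)[C@@H:7]1[N:1]=[N:4][CH2:9][C@H:5]1C`

Read from left to right, both reactions drawn here are of one class: each is a 1,3-dipolar cycloaddition of a diazo compound to an alkene.

Same in the methyl member and the trimethylsilyl member: the partner on the left is diazomethane, a chain of C9, N4 and N1 with a formal plus charge on N4 and a formal minus charge on N1. The alkene core is shared too: C5 and C7 joined by a trans double bond, one hydrogen on each, and a methyl group on C5. Note to self on the bonds, for both members: two bonds form, C9-C5 and N1-C7, and these close the diazo chain across the alkene. No bond breaks outright. C5-C7 drops to a single bond, and C9-N4 drops to a single bond. The one changed group sits on C7, directly on an atom that takes a new bond. In the methyl member it is a methyl group, so each alkene carbon bears one methyl. In the trimethylsilyl member it is a trimethylsilyl group, with its silicon bonded straight to C7. Each product is a ring of five atoms, C5, C9, N4, N1 and C7, with a double bond between N1 and N4 and a methylene unit at C9. The methyl member's ring has methyl groups on C5 and C7; the trimethylsilyl member's ring has a methyl group on C5 and the trimethylsilyl group on C7.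

The geometries come from B3LYP-D3(BJ)/def2-SVP for both levels; the zero of both barriers is the separated molecules; two barriers that lie 1.0 kcal/mol or less apart count as too close to call; the kind of energy and the medium stay the same throughout: electronic energy, in the gas phase.

The methyl member's barrier stands at 15.4 kcal/mol and the trimethylsilyl member's at 11.6 kcal/mol at B3LYP-D3(BJ)/def2-SVP: the trimethylsilyl member has the lower one, by 3.8 kcal/mol.

At ωB97M-V/def2-TZVP one finds a barrier of 19.0 kcal/mol for the methyl member and of 15.8 kcal/mol for the trimethylsilyl member; between the two lies a gap of 3.2 kcal/mol, the trimethylsilyl member being the lower.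

The methyl member's barrier moves by +3.6 kcal/mol from B3LYP-D3(BJ)/def2-SVP to ωB97M-V/def2-TZVP, the trimethylsilyl member's by +4.2 kcal/mol; taken as the trimethylsilyl member's barrier less the methyl member's, the gap is -3.8 kcal/mol at B3LYP-D3(BJ)/def2-SVP and -3.2 kcal/mol at ωB97M-V/def2-TZVP, a move of 0.6 kcal/mol.

For the 122 pairs counted in this class, which 139 reactions make up, 3.6 kcal/mol is the median size of a barrier's move and 0.3 kcal/mol that of a gap's; eight of ten gaps move by 0.6 kcal/mol or less; of the 102 pairs whose gap is called at B3LYP-D3(BJ)/def2-SVP, the order is kept at ωB97M-V/def2-TZVP by 99, turned round by none and too close to call for 3; this pair is one of those counted.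

Where a further pair of the class comes in, the gap at B3LYP-D3(BJ)/def2-SVP carries over to ωB97M-V/def2-TZVP as it is, within 0.6 kcal/mol in eight cases of ten; a single barrier is another matter: its median move, 3.6 kcal/mol, is at least twice the gap's, 0.3 kcal/mol; what is counted is how the change of level carries through a pair, not the error of either level.

This pair's own move of the gap, 0.6 kcal/mol, lies within the 0.6 kcal/mol of eight in ten; the order of the two holds, with the trimethylsilyl member the lower at B3LYP-D3(BJ)/def2-SVP as at ωB97M-V/def2-TZVP.

How often such an estimate holds was counted on some computed cases of the class; for further cases it may hold less often.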